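At the reactant end of the path, every bond is as drawn on the left of this reaction: `C1C[N+:5]([O-:3])=[CH:9]C1.FC(F)C[C:8]#[CH:4]>>FC(F)C[C:8]1=[CH:4][C@@H:9]2CCC[N:5]2[O:3]1`.

The step drawn here, read from left to right, is a 1,3-dipolar cycloaddition of a nitrone to an alkyne.

The nitrone `[O-:3][N+:5]1=[CH:9]CCC1` is a ring of five atoms. N5 is a ring member, carries the formal positive charge, holds O3 with the formal negative charge, and is double-bonded to the ring carbon C9. The alkyne `[CH:4]#[C:8]CC(F)F` has its triple bond between C4, the terminal carbon with its hydrogen, and C8, which carries a methylene group and, on that, a difluoromethyl group.

The drawn product is `FC(F)C[C:8]1=[CH:4][C@@H:9]2CCC[N:5]2[O:3]1`. Two bonds form, C9-C4 and O3-C8. These close a new ring of five atoms, made of C9, C4, C8, O3 and N5, and this ring shares N5 and C9 with the old one. C9-N5 drops to a single bond, C4-C8 is drawn as a double bond on the right, and neither formal charge remains there.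

Distances, bond orders and energies can now be followed along the path. Unless something else is named, barriers are counted from the complex of the two partners and given in electronic energy, in the gas phase, at B3LYP-D3(BJ)/def2-SVP. Also, by bond order is meant the Wiberg bond order in the IAO basis, by charge the IAO charge.

What are the distances C9-C4 and O3-C8 on the way up, and where does the energy stand? At 25% of the stretch of the path in which the bonds change, the electronic energy at B3LYP-D3(BJ)/def2-SVP in the gas phase is 12.6 kcal/mol above the complex of the two partners, with C9-C4 at 2.30 Å (bond order 0.20), O3-C8 at 2.32 Å (0.16).

Where does the transition state lie? The transition state lies at 38% of the stretch of the path in which the bonds change. The reacting atoms form a ring of five atoms there.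

How high is that transition state? The climb comes out as a barrier that comes to 14.8 kcal/mol above the complex of the two partners, in electronic energy at B3LYP-D3(BJ)/def2-SVP in the gas phase. Beside it stands a barrier that comes to 17.5 kcal/mol above the complex of the two partners, in electronic energy at ωB97M-V/def2-TZVP//B3LYP-D3(BJ)/def2-SVP in the gas phase.

What share of their change in bond order have the two forming bonds made at this saddle point? The two forming bonds have made 32% of their change in bond order at the transition state, on average: by that measure (under 40% early, over 60% late) it is early; where it lies on the way, in per cent of the stretch, is another measure.

The profile itself is plain to describe. The path has a single stage.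

What do the two new bonds look like once the energy lies beneath that of the complex? Look again at the pairs C9 and C4, O3 and C8. At 96% of the stretch of the path in which the bonds change, the electronic energy at B3LYP-D3(BJ)/def2-SVP in the gas phase is 30.4 kcal/mol below the complex of the two partners, with C9-C4 at 1.57 Å (bond order 0.96), O3-C8 at 1.48 Å (0.95).

At 96% of that stretch the path is not yet at its end: the energy there lies 11.2 kcal/mol above the minimum at the product end of the path. The calculation gives a -41.6 kcal/mol reaction energy between the minima at the two ends of the path, in electronic energy at B3LYP-D3(BJ)/def2-SVP in the gas phase.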